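The forecaster thought of a swap on seeing the two structures. I follow that thought before I look at any number.

I start with `C[C@@H:4]([O:1]N)[CH2:9][NH2:3]`. C4 carries a methyl group and the aminooxy oxygen O1. Its neighbour C9 is a methylene carbon and carries the amino nitrogen N3. In `C[C@H:4]([NH2:3])[CH2:9][O:1]N` the two groups have traded places. C4-N3 forms. C9-O1 forms. C4-O1 breaks. C9-N3 breaks. The reacting atoms are C4, C9, O1 and N3.

Now the forecast. The forecaster pictured a single exchange across the carbon-carbon bond, and it reasoned that each migrating atom would pass through a bridging position between both carbons. It reasoned that the cost should come from weakening two carbon-heteroatom bonds in the same step. The forecaster argued that the bridging nitrogen and oxygen would be forced into three-centre bonding. It thought that the electron pairs in the small ring would find nothing to relieve them. Against that, the forecaster judged nitrogen a somewhat better bridging atom than a saturated carbon. It thought the aminooxy oxygen would leave reasonably well, so the barrier was expected to stay below that of a pure carbon migration.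

On the position of the saddle point, the forecaster reasoned that the two isomers should be nearly equal in stability. It concluded that the transition state should be central, with nitrogen roughly equidistant from both carbons. The forecaster expected stretched bridging distances for both carbon-nitrogen contacts. It guessed the contact to C4 would be the slightly longer one, since it thought the methyl group would push there and that C4 would be a little more positive.

Now I go to the calculation.

Geometry comes before energy. I take nitrogen's new contact. The optimised saddle point has C4-N3 at 1.71 Å at the transition state. The forecast of 2.08 Å for C4-N3 came out 0.37 Å too long. Then nitrogen's old contact, and here the structure shows C9-N3 at 1.67 Å. For this bond, the forecast of 2.02 Å for C9-N3 came out 0.35 Å too long. Oxygen is next, and C9-O1 at the transition state, 2.20 Å, is shorter than C4-O1, 2.36 Å.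

How far has each bond come? I need a convention for that: the charges are IAO charges and the bond orders are of Wiberg's kind, in the IAO basis, at B3LYP-D3(BJ)/def2-SVP. On the oxygen side, C4-O1 stands at 88% of its change in bond order at the transition state, while C9-O1 stands at 18% of its change in bond order. On the nitrogen side, C4-N3 stands at 63% of its change in bond order, and C9-N3 stands at 34% of its change in bond order. I also note that on average the four forming and breaking bonds stand at 51% of their change in bond order. On the question of where the saddle point lies, the blind forecast that the transition state would be central holds: this is a central transition state.

What is left is the height. The convention for energies: the level is ωB97M-V/def2-TZVP//B3LYP-D3(BJ)/def2-SVP in the gas phase and the energies are given in electronic energy, unless something else is named; a barrier is counted from the minimum at the reactant end of the path. The two ends of the path are separated by a reaction energy of 1.2 kcal/mol in electronic energy between the minima at the two ends of the path at ωB97M-V/def2-TZVP//B3LYP-D3(BJ)/def2-SVP in the gas phase. The climb to the four-membered ring of reacting atoms is a barrier in electronic energy above the minimum at the reactant end of the path at ωB97M-V/def2-TZVP//B3LYP-D3(BJ)/def2-SVP in the gas phase that comes to 86.2 kcal/mol. Set against that number, the blind forecast of 55.0 kcal/mol for the barrier in electronic energy above the minimum at the reactant end of the path at ωB97M-V/def2-TZVP//B3LYP-D3(BJ)/def2-SVP in the gas phase came out 31.2 kcal/mol too low.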